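Question: around the ring of six reacting atoms at the saddle point of `[OH:4][CH2:1][CH3:9].ON[CH:5]=[CH2:8]>>[O:4]=[CH2:1].ON[CH:5]([CH3:8])[CH3:9]`, which bonds change, how far is the barrier of this step corrected, and what margin belongs on a further step? A carbon-carbon bond forms, a carbon-hydrogen bond forms, a carbon-carbon bond breaks, a hydrogen-oxygen bond breaks, a carbon-oxygen single bond becomes a double bond and a carbon-carbon double bond becomes a single bond: this step and the other members of its class, steps that start from two molecules, taken from a public data set and computed anew, share this pattern of bonds. Of a structure only the changing bonds, and which of them have an atom in common, decide on membership; 10 non-hydrogen atoms is the largest member's size.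

One molecule is ethanol. Its oxygen O4 carries the hydroxyl hydrogen H4 and is bonded to the methylene carbon C1, and C1 carries two hydrogens of its own and the methyl carbon C9. The other molecule is a hydroxylamine with a vinyl group on its nitrogen. Its double bond C5-C8 joins C5, which bears that nitrogen and one hydrogen, to the terminal methylene carbon C8. In the step, the O4-H4 bond breaks and H4 forms the new H4-C8 bond. The C1-C9 bond breaks and C9, with its three hydrogens, forms the new C9-C5 bond. C1-O4 rises to a double bond, and C5-C8 drops to a single bond. The products are formaldehyde, made of C1 and O4 with the two hydrogens on C1, and a hydroxylamine whose nitrogen bears an isopropyl group, with C5 now carrying the methyl groups C8 and C9.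

The two barriers told here count from the separated molecules; in this class two molecules meet at the saddle point; all at B3LYP-D3(BJ)/def2-SVP in the gas phase, the geometries and harmonic frequencies too. The zero-point energy is the vibrational energy left at absolute zero; the saddle point's share less the starting point's is added to the electronic barrier. For this step the calculation gives 65.4 kcal/mol in electronic energy and 63.2 kcal/mol with zero-point energy: its correction is -2.2 kcal/mol. Four in five of 67 counted steps of the class show a correction from -3.3 kcal/mol to -1.3 kcal/mol, median -2.2 kcal/mol; this step's correction lies inside that range. An estimate for a further step of the class: its electronic barrier with 2.2 kcal/mol taken off, give or take 1.1 kcal/mol; at least four counted steps in five bear that out. Applied here the rule yields 63.2 kcal/mol, the calculation 63.2 kcal/mol; that leaves 0.0 kcal/mol, which is inside the margin. With the geometries unchanged, a better level, ωB97M-V/def2-TZVP, gives this step an electronic barrier of 76.0 kcal/mol.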